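Student: Can you walk me through these two reactions, bond by bond, and tell me what the calculation finds for each?

Tutor: The first reaction is `C1[C@H]2[C:7](=[O:4])[CH2:1][N:2]12>>C1[C@@H]([C:7]([O-:4])=[CH+:1])[NH:2]1`, and the second reaction is `C/[CH:12]=[C:8](\O)[CH2:3][C:10](N)=O>>C[CH:12]1[C:8](O)([C:10](N)=O)[CH2:3]1`.

Read the left side of the first drawing atom by atom. One molecule goes in, with six heavy atoms: four carbons, one nitrogen and one oxygen. Two rings are fused in it. The three-membered ring holds N2, an unlabelled methylene carbon and an unlabelled methine carbon. The four-membered ring holds N2, that same methine carbon, the carbonyl carbon C7 and a second methylene carbon, C1. The nitrogen and the methine carbon belong to both rings, and the nitrogen carries three bonds to carbon and none to hydrogen. O4 is the oxygen of a ketone, doubly bonded to C7. Five hydrogens sit on the carbons: two on the unlabelled methylene, one on the methine and two on C1, and H1 is one of the pair on C1.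

Now the right side. The three-membered ring is still there, with N2 in it, and N2 now bears the former H1. The four-membered ring is gone. The former methine carbon carries a two-carbon side chain made of C7 and C1, with O4 on C7. Five changes connect the two sides. C1-H1 breaks and N2-H1 forms, and H1 has moved from carbon to nitrogen. C1-N2 breaks, and that opens the four-membered ring. C7-C1 rises to a double bond. O4-C7 drops to a single bond. That makes one bond formed and two broken, plus two changes of order. The product is drawn with formal charges, a minus on O4 and a plus on C1, and C1 keeps one hydrogen. The whole stays neutral, and one molecule comes out.

The level is ωB97M-V/def2-TZVP on geometries from B3LYP-D3(BJ)/def2-SVP in the gas phase throughout; each barrier is counted from the minimum at the reactant end of the path. A frequency calculation at B3LYP-D3(BJ)/def2-SVP gives the zero-point and thermal terms; the temperature is 298.15 K. The first reaction's barrier in kcal/mol: electronic energy 77.7; with zero-point energy 73.1; enthalpy 73.3; free energy (harmonic, 1 atm) 72.9; free energy (low modes after Grimme, 1 M) 72.9.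

The second drawing starts from an open chain. It has eight heavy atoms: five carbons in a row, the oxygen of a hydroxyl group, and the nitrogen and oxygen of a primary amide group. At one end of the chain a methyl group stands on C12. C12 is joined by a double bond to C8, and C8 bears the hydroxyl group, so this stretch of the chain is an enol. Next comes C3, a methylene carbon, and the chain ends at C10, the carbonyl carbon of the amide.

On the right side the chain has become a ring of three carbons: C3, C8 and C12. C12 keeps its methyl group, C3 is still a methylene carbon, and C8 now bears both the hydroxyl group and the amide group. Four bonds change. C3-C10 breaks, and the amide group leaves C3. C10-C8 forms, and the amide group now stands on C8, the neighbouring carbon. C3-C12 forms and closes the ring. C8-C12 drops to a single bond, and the double bond of the enol is gone. That makes two bonds formed and one broken, plus one change of order, and each of the four joins carbon to carbon. The four bonds run round a closed loop of four atoms: C3, C12, C8 and C10. Every hydrogen stays on the atom that held it, no charge is drawn on either side, and one molecule comes out.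

The barrier of the second reaction, kind by kind, in kcal/mol: 81.1 (electronic energy), 78.9 (with zero-point energy), 78.4 (enthalpy), 80.0 (free energy, harmonic, 1 atm), 79.6 (free energy, low modes after Grimme, 1 M).

Each left side holds a single structure, the bicyclic ketone in one drawing and the open-chain enol in the other. A move of the standard state from 1 atm to 1 M changes neither free-energy barrier: one species goes in and one saddle point comes out in each reaction. The low modes' treatment after Grimme moves the first reaction's barrier by 0.0 and the second's by -0.4 kcal/mol in the last step, apart from the standard state.

Now lay the two drawings next to each other. Both are rearrangements: the atoms on the left are the atoms on the right. Both end with a three-membered ring. The bicyclic ketone reaches it by losing a ring, going from two rings to one, while the enol gains a ring, going from none to one. The ring in the product of the first reaction holds a nitrogen, and the ring in the product of the second reaction holds carbons alone. The ketone's carbonyl group is gone from the right side of the first drawing, while the amide group keeps its carbonyl and its nitrogen and changes only its point of attachment. Formal charges appear on the right of the first drawing and nowhere in the second. The bicyclic ketone hands H1 from carbon to nitrogen, while in the enol every changing bond joins two carbons.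

Between the bicyclic ketone and the open-chain enol, one or more of the bonds that form or break in the first reaction end at a hydrogen atom, in the second reaction none does; both start from one molecule and end as one; the two are paired because their electronic barriers lie within 5.0 kcal/mol, their heavy atoms within three, they share no molecule and are not of one class. The second reaction's barrier is the higher in both: by 3.4 kcal/mol in electronic energy and by 6.7 kcal/mol in free energy (low modes after Grimme, 1 M), a gap wider by 3.3 kcal/mol. Zero-point energy gives -2.4, the step to enthalpy +0.7, the step to free energy -2.0 and the last step +0.4 kcal/mol to the first reaction's barrier less the second's: in sum -3.3 kcal/mol, from -3.4 kcal/mol in electronic energy to -6.7 kcal/mol in free energy (low modes after Grimme, 1 M); a plus raises the first reaction's barrier against the second's. No other step moves the gap as far as zero-point energy does; that step leads in 74 of every 100 pairs of this kind (a hydrogen at the changing bonds in one reaction alone; both from one molecule to one) drawn as this one is, computed alike, in which one step leads at all; the parts of zero-point energy and of the step to enthalpy have opposite signs. Adding zero-point energy moves the first reaction's barrier by -4.6 and the second reaction's by -2.2 kcal/mol: the first reaction's step is the lower by 2.4 kcal/mol.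

C1-H1 is one of the two bonds to hydrogen on the ring carbon C1, which stands between the nitrogen N2 and the carbonyl carbon C7 in the bicyclic ketone as drawn. Across the two drawings, the first reaction has five modes above 2,500 cm-1 in the reactant and four at the saddle point; the second has nine and nine; in both the first count equals the number of bonds to hydrogen atoms; in the first reaction one bond to hydrogen breaks, C1-H1, and one such mode is missing at the saddle point; in the second reaction none breaks and none is missing. Split between the stretches of bonds to hydrogen and everything else, the first reaction's zero-point step has -4.4 from the modes above 2,500 cm-1 and -0.2 kcal/mol from all other modes together, the second's -0.5 and -1.7 kcal/mol: the part of the modes above 2,500 cm-1 is the lower in the first reaction, by 3.9 kcal/mol. With the bicyclic ketone and the open-chain enol side by side, in this pair, as in 79 of 100 of its kind, the lower zero-point step is that of the reaction with a hydrogen among the atoms whose bonds form or break; here every pair of the kind is counted, whichever step leads, and only the two zero-point steps are compared. In the first reaction one stretch of a bond to hydrogen, a mode above 2,500 cm-1, is there in the reactant and not at the saddle point: that of the bond that breaks; its zero-point energy comes off the barrier; the modes above 2,500 cm-1 put 3.9 kcal/mol between the two zero-point steps, and all other modes together take back 1.5 kcal/mol of it.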